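`C[Se@:4](=[O:2])[CH2:9]/[CH:3]=[CH:6]/c1ccc(C(F)(F)F)cc1`

The ring of atoms in which the bonds change has five members at the saddle point, Se4, O2, C6, C3 and C9, and the step that passes through it is `C[Se@:4](=[O:2])[CH2:9]/[CH:3]=[CH:6]/c1ccc(C(F)(F)F)cc1>>C[Se:4][O:2][C@H:6](c1ccc(C(F)(F)F)cc1)[CH:3]=[CH2:9]`.

As drawn, from left to right, this step is a [2,3]-sigmatropic rearrangement of an allylic sulfoxide or selenoxide (the Mislow-Evans type).

Which bonds must change on the way across? In the reactant, Se4 carries a methyl group, O2 and C9. C9 is a methylene group joined to C3, and C3 is double-bonded to C6, which carries the benzene ring with its trifluoromethyl group. In the product, O2 bridges Se4 and C6, and the chain ends in a terminal alkene. C6-O2 forms and C9-Se4 breaks. C3-C9 rises to a double bond. C6-C3 drops to a single bond. Se4-O2 drops to a single bond.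

Where do the energies of this step come from? The saddle point and the minima on both sides were optimised at B3LYP-D3(BJ)/def2-SVP, and each other level named below is a single point on those geometries. For all that comes next, the level is B3LYP-D3(BJ)/def2-SVP in the gas phase and the energies are given in electronic energy, unless something else is named; a barrier is counted from the reactant at its lowest located minimum.

What does the second level, with the same functional and a new basis set, do to the barrier? In electronic energy in the gas phase, the change from B3LYP-D3(BJ)/def2-SVP to B3LYP-D3(BJ)/def2-TZVP//B3LYP-D3(BJ)/def2-SVP raises the barrier, counted from the reactant at its lowest located minimum, by 2.6 kcal/mol.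

And the third level, which keeps the basis set of the geometry's level and has another functional? In electronic energy in the gas phase, the change from B3LYP-D3(BJ)/def2-SVP to ωB97X-D/def2-SVP//B3LYP-D3(BJ)/def2-SVP raises the barrier, counted from the reactant at its lowest located minimum, by 6.7 kcal/mol.

How high, then, is the barrier at each of the three levels? On the geometries optimised at B3LYP-D3(BJ)/def2-SVP, the saddle point's and those of the minima on both sides, the barrier in electronic energy above the reactant at its lowest located minimum in the gas phase comes to 8.3 kcal/mol at B3LYP-D3(BJ)/def2-SVP, 10.9 kcal/mol at B3LYP-D3(BJ)/def2-TZVP and 15.0 kcal/mol at ωB97X-D/def2-SVP.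

What remains is the energy of the product against the reactant, taken in the same order of levels. The step comes out with a reaction energy of -13.8 kcal/mol in electronic energy between the reactant and the product, each at its lowest located minimum at B3LYP-D3(BJ)/def2-SVP in the gas phase. Next stands a reaction energy of -6.9 kcal/mol in electronic energy between the reactant and the product, each at its lowest located minimum at B3LYP-D3(BJ)/def2-TZVP//B3LYP-D3(BJ)/def2-SVP in the gas phase. The third entry is a reaction energy of -16.8 kcal/mol in electronic energy between the reactant and the product, each at its lowest located minimum at ωB97X-D/def2-SVP//B3LYP-D3(BJ)/def2-SVP in the gas phase.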